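How close does the cyclohexyl radical have to come to the methylene carbon of this substrate at the saddle point? Look at the reaction as drawn: `Clc1cccc(c1)N1C(=O)Nc2c(cccc2)[C:1]1=[CH2:3].C1[CH:7]CCCC1>>C1CCCC[CH:7]1[CH2:3][C:1]1N(C(Nc2ccccc12)=O)c1cc(Cl)ccc1`. In kind, the step is an attack of a carbon radical on the unsubstituted end of a vinyl arene.

What can you read off the structures? The substrate has a six-membered ring holding two nitrogens and a carbonyl carbon, and that ring is fused to a benzene ring. C1 belongs to the six-membered ring. It is bonded to the benzene ring and to the nitrogen that carries the chlorophenyl group, and it has a double bond to C3, the methylene carbon. C7 is the radical carbon of the cyclohexyl radical. Which bonds change? One bond forms, C3-C7, and none breaks. C3-C1 falls to a single bond. In the product, C1 is the radical carbon.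

Two things are open at the saddle point. How far apart are C3 and C7? And how far has C3-C1 stretched? Take the forming bond with the product beside it: the structures show C3-C7 measuring 2.39 Å in the transition structure and a C3-C7 distance of 1.54 Å in the path's last minimum. Now set the three pictures of C3-C1 in a row: you have a C3-C1 distance of 1.34 Å at the reactant end of the path, a C3-C1 distance of 1.35 Å at the transition state and a C3-C1 distance of 1.50 Å at the product end of the path.

Now the energies: barriers start from the complex of the two partners, in gas-phase free energy (298 K, 1 atm, low modes treated after Grimme), if nothing else is said. Geometries and energies were produced by a neural network potential named OrbMol v2. How high is the climb? The calculation gives a barrier of 7.0 kcal/mol. And where does the step come out? It carries a reaction energy of -30.3 kcal/mol from the first minimum to the last. The path began from one starting conformer. The potential imitates ωB97M-V in def2-TZVPD.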